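How do the four ways of joining these two molecules compare, and where do they part?

Start with what is drawn. The diene `Cl/[CH:9]=[CH:1]/[CH:8]=[CH2:4]` is a chain of four carbons, C9, C1, C8 and C4, with a chlorine on C9 and nothing but hydrogens on the methylene end C4. The dienophile `C[C:3](C=O)=[CH2:6]` has its reacting double bond between C3 and C6: C3 bears a methyl group and a formyl group, and C6 is a bare methylene end.

Now the fork. The ends of the diene can meet the ends of the dienophile in two orientations. In the ortho orientation, written out for the exo case as `Cl/[CH:9]=[CH:1]/[CH:8]=[CH2:4].C[C:3](C=O)=[CH2:6]>>C[C@:3]1(C=O)[C@H:9](Cl)[CH:1]=[CH:8][CH2:4][CH2:6]1`, C4-C6 forms and C9-C3 forms, and chlorine and formyl end up on neighbouring ring carbons. In the meta orientation C4-C3 forms and C9-C6 forms, and one ring carbon, C6, stands between the carbon bearing chlorine and the carbon bearing formyl. Either way a ring of six atoms closes. On each path C8-C1 rises to a double bond, and C4-C8, C1-C9 and C3-C6 drop to single bonds. Each orientation comes in two forms, named by the formyl group: endo when it points towards the diene's two inner carbons, exo when it points away from them. That makes four products: exo ortho `C[C@@]1(C=O)CCC=C[C@H]1Cl`, endo meta `C[C@]1(C=O)CC=C[C@@H](Cl)C1`, exo meta `C[C@]1(C=O)CC=C[C@H](Cl)C1` and endo ortho `C[C@]1(C=O)CCC=C[C@H]1Cl`.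

What would a forecaster expect from the structures alone? The forecaster reasoned that the chlorine on C9 would donate a lone pair into the diene and enlarge the orbital coefficient at C4. The forecaster argued that the formyl group would give C6 the largest coefficient in the empty orbital of the dienophile. It reasoned that the best match would pair C4 with C6 and C9 with C3, and that both ortho paths would lie below both meta paths. The forecaster thought that an endo formyl group could lean towards the bond developing between C1 and C8, and that each endo path would lie below its exo partner. The forecaster expected that the barriers would rise from endo ortho through exo ortho and endo meta to exo meta.

The setting, unless another is named: electronic energy, ωB97M-V/def2-TZVP//B3LYP-D3(BJ)/def2-SVP, the gas phase, with a barrier measured from the separated molecules. On the four barriers, the blind forecast that the barriers would rise in the order the endo ortho path, the exo ortho path, the endo meta path and the exo meta path holds as far as the calculation tells them apart: in rising order of the barrier in electronic energy above the separated molecules at ωB97M-V/def2-TZVP//B3LYP-D3(BJ)/def2-SVP in the gas phase: the endo ortho path, 18.6 kcal/mol, and the exo ortho path, 19.1 kcal/mol, about the same; the endo meta path, 20.5 kcal/mol, and the exo meta path, 20.7 kcal/mol, about the same.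

Set the two ortho paths side by side: the barrier in electronic energy above the separated molecules at ωB97M-V/def2-TZVP//B3LYP-D3(BJ)/def2-SVP in the gas phase of the endo ortho path and that of the exo ortho path lie 0.5 kcal/mol apart, which counts as about the same. On that pair, the endo ortho path and the exo ortho path lie too close to name a winner. Across the two orientations, the barrier in electronic energy above the separated molecules at ωB97M-V/def2-TZVP//B3LYP-D3(BJ)/def2-SVP in the gas phase of the endo ortho path lies 1.9 kcal/mol below that of the endo meta path. Against the exo meta path, the barrier in electronic energy above the separated molecules at ωB97M-V/def2-TZVP//B3LYP-D3(BJ)/def2-SVP in the gas phase of the endo ortho path lies 2.1 kcal/mol below that of the exo meta path.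

The products of the four paths come next. In rising order of the reaction energy in electronic energy between the separate, relaxed molecules of the two sides at ωB97M-V/def2-TZVP//B3LYP-D3(BJ)/def2-SVP in the gas phase: the exo meta path, -44.2 kcal/mol, and the endo meta path, -43.9 kcal/mol, and the exo ortho path, -43.3 kcal/mol, and the endo ortho path, -43.2 kcal/mol, about the same.

Now the transition states. The bond orders are of Wiberg's kind, in the IAO basis and the charges are IAO charges, at B3LYP-D3(BJ)/def2-SVP. The transition state is early in all four paths.

Take the ortho orientation to begin with: C4-C6 has made 48% of its change in bond order at the transition state of the exo ortho path, while C9-C3 has made 19% of its change in bond order. At the transition state of the exo ortho path, C9-C3 is less advanced than C4-C6. The endo case carries the same two new bonds: C4-C6 has made 48% of its change in bond order at the transition state of the endo ortho path, while C9-C3 has made 17% of its change in bond order. At the transition state of the endo ortho path, C9-C3 is less advanced than C4-C6.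

The meta orientation has C4-C3 and C9-C6 as its new bonds. Here C4-C3 has made 24% of its change in bond order at the transition state of the endo meta path, while C9-C6 has made 44% of its change in bond order. C9-C6 is further along than C4-C3 at the transition state of the endo meta path. For the exo case, C4-C3 has made 25% of its change in bond order at the transition state of the exo meta path, while C9-C6 has made 44% of its change in bond order. At the transition state of the exo meta path, C9-C6 is further along than C4-C3.

Now the carbon bearing the chlorine, C9. In rising order of the charge on C9 at the transition state: the endo ortho path, -0.15 e, and the exo ortho path, -0.14 e, about the same; the endo meta path, -0.11 e, and the exo meta path, -0.11 e, about the same.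

Does the charge on C9 at the transition state go along with the barrier?

Among the four paths, in every pair that differs in both, the lower barrier in electronic energy above the separated molecules at ωB97M-V/def2-TZVP//B3LYP-D3(BJ)/def2-SVP in the gas phase goes with the more negative charge on C9 at the transition state.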